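Which bonds have to be made and broken between the labelled atoms in `CO[C:9](=O)[C@:5]1(C)[CH:4]=[CH:1][CH:3]=[C:6]1OC(C)C>>CO[C:9](=O)[C@:6]1(OC(C)C)[C:5](C)=[CH:4][CH:1]=[CH:3]1`, and what stands at those atoms as drawn? The step drawn here, read from left to right, is a [1,5]-sigmatropic shift of an acyl group around a cyclopentadiene ring. C9-C6 forms and C9-C5 breaks. C9 is the carbonyl carbon of the methyl ester group, and it keeps its carbonyl oxygen and its methoxy oxygen on both sides of the arrow.

The reactant is a cyclopentadiene with a five-membered carbon ring, read round as C5, C4, C1, C3, C6 and back to C5. C5 is the ring atom with four single bonds: to C4, to C6, to a methyl group and to C9. It is a stereocentre as drawn. The two ring double bonds lie between C1 and C4 and between C3 and C6, and a single bond joins C1 to C3. C1, C3 and C4 each bear one hydrogen. C6 bears no hydrogen; it carries the isopropoxy group through that group's oxygen. The ester group and the isopropoxy group therefore stand on neighbouring ring atoms, C5 and C6, in the reactant.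

Four ring bonds change their order in the same step. C5-C4 rises to a double bond and C3-C1 rises to a double bond. C6-C3 drops to a single bond and C1-C4 drops to a single bond. The methyl group stays on C5 and the isopropoxy group stays on C6.

In the product, `CO[C:9](=O)[C@@:6]1(OC(C)C)[CH:3]=[CH:1][CH:4]=[C:5]1C`, C6 is the ring atom with four single bonds and the stereocentre, bearing both C9 and the isopropoxy group, and C5 is a doubly bonded ring carbon with the methyl group as its one substituent.

Counted from the reactant at its lowest located minimum; in this class one molecule passes through the saddle point; all at B3LYP-D3(BJ)/def2-SVP in the gas phase, the geometries and harmonic frequencies too. The energy that vibrations keep at absolute zero, the zero-point energy, differs between starting point and saddle point: that difference is added. This reaction's barrier: 33.8 kcal/mol in electronic energy, 32.3 kcal/mol with zero-point energy; the correction is -1.5 kcal/mol. 145 reactions of the class are counted: their median correction is -1.0 kcal/mol, and four of five run from -1.5 kcal/mol to -0.8 kcal/mol. Taking 1.0 kcal/mol off the electronic barrier of each of these reactions gave the one with zero-point energy to within 0.5 kcal/mol in at least four cases in five: the margin to keep. 33.8 kcal/mol less 1.0 kcal/mol leaves 32.8 kcal/mol; computed: 32.3 kcal/mol; the gap, 0.5 kcal/mol, lies inside the margin.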